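Bonds to make and break in `C/[N+:5]([CH2-:1])=[CH:4]/C#N.CC(=O)N[CH:6]=[CH2:3]>>CC(=O)N[C@H:6]1[C@H:4](C#N)[N:5](C)[CH2:1][CH2:3]1`: C4-C6 and C1-C3 form, and C6-C3 drops to a single bond. That is two new carbon-carbon bonds in one step, and everything else has to be read off the partners atom by atom.

Start with the azomethine ylide, `C/[N+:5]([CH2-:1])=[CH:4]/C#N`. C1, N5 and C4 make a chain of three atoms. C1 is a methylene end with a formal minus. N5 in the middle carries the formal plus and a methyl group. C4 is a methine carbon, double-bonded to N5 as drawn, and it bears the cyano group.

The other partner is `CC(=O)N[CH:6]=[CH2:3]`: a vinyl group on the acetamide nitrogen. C3 is its terminal methylene, and C6 is the carbon that bears that nitrogen.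

Now the pairing, straight from the labels. The two ends of the chain, C1 and C4, meet the two carbons of the vinyl double bond. C4 goes to C6, and C1 goes to C3: the cyano-bearing carbon to the amide-bearing carbon, methylene to methylene.

Walk round the product, `CC(=O)N[C@H:6]1[C@H:4](C#N)[N:5](C)[CH2:1][CH2:3]1`: N5, C4, C6, C3, C1, and back to N5. That is a five-membered ring, a pyrrolidine. N5 keeps its methyl group and now has three single bonds and no formal charge. C4 keeps the cyano group and C6 keeps the acetamide nitrogen, which puts those two groups on neighbouring ring carbons. C3 and C1 are the two ring methylenes, bonded to each other. Nothing leaves: every atom of both partners ends up in the product. The transition state of this step has the endo shape.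

So how high is this saddle point?

Each number in a solvent rests on single points at the gas-phase geometries, in electronic energy at B3LYP-D3(BJ)/def2-SVP, and is set against the gas phase; the barrier is counted from the complex of the two partners; up to 0.5 kcal/mol counts as about the same.

The calculation gives the step a barrier of 10.6 kcal/mol in the gas phase.

Acetonitrile lowers the barrier by 2.0 kcal/mol in the conductor-like model and lowers it by 1.7 kcal/mol in SMD.

Toluene lowers the barrier by 1.0 kcal/mol in the conductor-like model and lowers it by 0.7 kcal/mol in SMD.

Of the two solvents in the conductor-like model, acetonitrile gives the lower barrier, by 1.0 kcal/mol.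

Charges are IAO charges.

The labelled atoms are C1 and C4 at the ends of the three-atom chain, N5 in its middle, and C3 and C6 of the vinyl group; at them C4-C6 and C1-C3 form, and C6-C3 drops to a single bond.

Signs aside, the labelled atoms bear 0.18 e less charge at the transition state than at the reactant end of the path.

Take 100 steps computed alike whose labelled atoms bear over 0.10 e less charge, signs aside, at the transition state: acetonitrile in the conductor-like model lowers the barrier in 31 of them, leaves it about the same in 35 and raises it in 34; this step is among the 31 with the lower barrier; in SMD acetonitrile lowers this step's barrier.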